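Here is the step on the board, so look at it with me: `CO[c:7]1o[cH:5][cH:6][cH:8]1.CCC/[CH:9]=[N:2]/C>>CCC[C@@H:9]1[C@@H:5]2O[C@@:7](OC)([CH:8]=[CH:6]2)[N:2]1C`. The forecaster reasoned that the furan ring would act as the four-carbon diene. It reasoned that the carbon-nitrogen double bond of the imine would act as the two-atom partner. You can read the rest off the drawing. C7 carries the methoxy group and sits next to the ring oxygen, C5 sits on the other side of that oxygen, and C9 is the imine carbon bound to N2. Two bonds form, C5-C9 and C7-N2.

Where should the action start? The forecaster reasoned that the methoxy group would make the ring a strong donor. It argued that this donation would be felt most at C5, the end remote from the group. It judged that C9 would be the electrophilic end of the imine. So C5-C9 should form first and get furthest, while C7-N2 should lag well behind. The forecaster expected a strongly asynchronous saddle point, with C5-C9 the tighter contact and C7-N2 the looser one. The forecaster judged the overall position of the transition state central, even with the two bonds at very different stages.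

And how high should the barrier be? The forecaster reasoned that the furan ring would give up its stabilisation here. That loss alone should push the barrier above that of an open-chain diene. The forecaster assumed a neutral, unactivated imine would offer the ring no help. It expected the lost translational and rotational entropy to add further to the enthalpic barrier.

Turn now to the calculation. The step drawn here, read from left to right, is a hetero-Diels-Alder reaction of a diene with a heterodienophile. Partner A is `CO[c:7]1[cH:8][cH:6][cH:5]o1`, which bears C5, C6, C7 and C8, and partner B is `CCC/[CH:9]=[N:2]/C`, which bears N2 and C9. The path has a single stage.

What does the saddle point look like? The optimised structure has a C5-C9 distance of 1.99 Å at the transition state. The forecast of 2.05 Å for C5-C9 proved 0.06 Å too long, which counts as a hit. Now the other new bond, where you find a C7-N2 distance of 2.09 Å. The forecast of 2.60 Å for C7-N2 proved 0.51 Å too long. For comparison, the product end of the path has a C5-C9 distance of 1.57 Å at the product end of the path and a C7-N2 distance of 1.49 Å.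

Next, you want to know how far the bonding has come. The charges are IAO charges and the bond orders are of Wiberg's kind, in the IAO basis, at B3LYP-D3(BJ)/def2-SVP. The calculation assigns a bond order of 0.51 for C5-C9 at the transition state and a bond order of 0.35 for C7-N2. Inside partner A, the saddle point has a bond order of 1.57 for C6-C8, a bond order of 1.26 for C5-C6 and a bond order of 1.21 for C8-C7. On the side of partner B you see a bond order of 1.39 for C9-N2. C5-C9 stands at 54% of its change in bond order, and C7-N2 stands at 38% of its change in bond order. On average the two forming bonds stand at 46% of their change in bond order, and the step has a synchronicity of 0.83 at the transition state. The blind forecast that the transition state would be central holds: this is a central transition state.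

What remains is the energy. Unless something else is named, barriers are counted from the separated molecules and given in free energy (low modes after Grimme, 1 M), in the gas phase, at ωB97M-V/def2-TZVP//B3LYP-D3(BJ)/def2-SVP. Begin with the price of bending the two partners into shape. The 25.7 kcal/mol of electronic energy to distort partner A, the 18.1 kcal/mol of electronic energy to distort partner B and the electronic interaction energy of -25.4 kcal/mol between them add up to the barrier of 18.4 kcal/mol in electronic energy above the separated molecules at B3LYP-D3(BJ)/def2-SVP in the gas phase. The electronic distortion energy of partner B at B3LYP-D3(BJ)/def2-SVP in the gas phase, 18.1 kcal/mol, is smaller than that of partner A, 25.7 kcal/mol. Across the whole step, the calculation has a 7.0 kcal/mol reaction energy at ωB97M-V/def2-TZVP//B3LYP-D3(BJ)/def2-SVP in the gas phase, in free energy (low modes after Grimme, 1 M), between the separate, relaxed molecules of the two sides.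

So how high is the climb itself? With the saddle point and the minima on both sides kept as optimised at B3LYP-D3(BJ)/def2-SVP, the barrier in free energy (low modes after Grimme, 1 M) above the separated molecules in the gas phase comes to 32.2 kcal/mol at B3LYP-D3(BJ)/def2-SVP, 37.2 kcal/mol at B3LYP-D3(BJ)/def2-TZVP, 33.9 kcal/mol at M06-2X/6-311+G(d,p), 33.7 kcal/mol at ωB97X-D/def2-SVP and 35.5 kcal/mol at ωB97M-V/def2-TZVP. The blind forecast of 29.0 kcal/mol for the barrier in free energy (low modes after Grimme, 1 M) above the separated molecules at ωB97M-V/def2-TZVP//B3LYP-D3(BJ)/def2-SVP in the gas phase proved 6.5 kcal/mol too low.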